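At the reactant end of the path two separate molecules stand side by side. One is `Cl[C:5]#[N+:4][O-:3]`, a chain of four atoms in which the chlorine sits on C5, C5 is drawn with a triple bond to the positively charged N4, and N4 carries the negatively charged O3. The other is `C=CC(=O)[CH:7]=[CH2:6]`, a ketone whose carbonyl carbon bears a vinyl group on each side; only one of the two vinyl groups, C7 and the methylene end C6, takes part. The product is `C=CC(=O)[C@H:7]1[O:3][N:4]=[C:5](Cl)[CH2:6]1`, a ring of five atoms as drawn, made of O3, N4, C5, C6 and C7, with the chlorine still on C5 and the acyl group on C7. Reading the two sides against each other gives the list of changes. C5-C6 forms and O3-C7 forms, so the ring closes at both ends of the three-atom unit. C5-N4 drops to a double bond, and C6-C7 drops to a single bond. At the transition state the reacting atoms form a ring of five atoms, and the ketone's carbonyl group lies s-cis to the reacting C6-C7 double bond.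

Three things are open. Where on the path does the transition state lie? How high is it? Do the two new bonds change side by side or one after the other?

Two conventions are needed for what comes next: the bond orders are of Wiberg's kind, in the IAO basis, and the level is B3LYP-D3(BJ)/def2-SVP in the gas phase and the energies are given in electronic energy, unless something else is named; a barrier is counted from the complex of the two partners.

The place to look at the start of the stretch is the pair of gaps between the ends of the two molecules, from C5 to C6 and from O3 to C7. In the calculation, 3% into the stretch of the path in which the bonds change, the electronic energy at B3LYP-D3(BJ)/def2-SVP in the gas phase stands at 4.5 kcal/mol above the complex of the two partners; C5-C6 is 2.58 Å long (bond order 0.07), O3-C7 is 2.69 Å long (0.04).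

The next thing to look for is the top of the energy profile and its position among the bond changes. On the computed path the transition state lies at 24% of the stretch of the path in which the bonds change. The climb to it is a barrier in electronic energy above the complex of the two partners at B3LYP-D3(BJ)/def2-SVP in the gas phase that comes to 6.9 kcal/mol. A single-point energy on the same geometries gives a barrier in electronic energy above the complex of the two partners at ωB97M-V/def2-TZVP//B3LYP-D3(BJ)/def2-SVP in the gas phase that comes to 10.2 kcal/mol.

Beyond the top, the two contacts are again what to watch, now on the product side, where each can be held against the ordinary single bond that the drawn ring demands. The optimised path shows that 74% into the stretch of the path in which the bonds change, the electronic energy at B3LYP-D3(BJ)/def2-SVP in the gas phase stands at 21.3 kcal/mol below the complex of the two partners; C5-C6 is 1.59 Å long (bond order 0.92), O3-C7 is 2.00 Å long (0.60).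

What remains is the question of sequence for the carbon-carbon and the carbon-oxygen contact. As for that sequence, along the path C5-C6 changes before O3-C7.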